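Which bonds have to be made and broken in `C[C:7](=[O:4])[CH:3]=[C:9]=[O:5].COCC[CH:8]=[O:10]>>COCC[C@@H:8]1[O:4][C:7](C)=[CH:3][C:9](=[O:5])[O:10]1`, and what does the barrier of this step look like at two levels of theory?

Two bonds have to be made, O4-C8 and C9-O10, and what has to be given up is the double bond in each of O4-C7, C3-C9 and C8-O10, each of which drops to a single bond. The step drawn here, read from left to right, is a [4+2] cycloaddition of an alpha-oxoketene with a carbonyl compound to a 1,3-dioxin-4-one.

The alpha-oxoketene is `C[C:7](=[O:4])[CH:3]=[C:9]=[O:5]`. Read along its chain: C7 carries a methyl group and is doubly bonded to the ketone oxygen O4; next comes C3, which carries a single hydrogen; then C9, the ketene carbon, doubly bonded to both C3 and O5. The chain of O4, C7, C3 and C9 thus runs double bond, single bond, double bond, and its two ends, O4 and C9, are the atoms that take on new partners. The carbonyl compound is `COCC[CH:8]=[O:10]`, an aldehyde: C8 bears a hydrogen, is doubly bonded to O10, and carries a two-carbon chain that ends in a methoxy group. O4 joins C8, and C9 joins O10. Inside the chain, C7-C3 rises to a double bond.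

The product is `COCC[C@@H:8]1[O:4][C:7](C)=[CH:3][C:9](=[O:5])[O:10]1`. What is new in it is a six-membered ring of C8, O4, C7, C3, C9 and O10, closed by O4-C8 and C9-O10. C8 now bears two ring oxygens, its hydrogen and the chain with the methoxy group, and as drawn it is a stereocentre. C9 is a carbonyl carbon with O5 outside the ring, and C7 still carries its methyl group.

Geometries from B3LYP-D3(BJ)/def2-SVP; on them electronic energies in the gas phase, barriers from the complex of the two partners. Counted from the separated molecules this step's barrier at B3LYP/def2-SVP is 3.6 kcal/mol: the two first bind to a complex 1.7 kcal/mol below them, and it is from that complex that the climb to the saddle point starts; so the barriers here count from it. The depth of the complex is no sharp number here: in a double-zeta basis close partners borrow each other's basis functions, and that lowers both the complex and the transition state by a few kcal/mol against the separated molecules. Between B3LYP/def2-SVP and B3LYP-D3(BJ)/def2-SVP this step's barrier moves by -1.0 kcal/mol: from 5.3 kcal/mol to 4.3 kcal/mol. Eight of ten of the 248 steps of its class computed alike show a move between -1.7 kcal/mol and +1.4 kcal/mol, with a median of -0.7 kcal/mol: this step lies inside that span. For a next step of this class computed alike: add the class's median to the barrier at B3LYP/def2-SVP and allow for 2.1 kcal/mol: in eight of ten or more of these steps the sum lay that near the barrier at B3LYP-D3(BJ)/def2-SVP. For this step the sum is 4.6 kcal/mol and the barrier at B3LYP-D3(BJ)/def2-SVP 4.3 kcal/mol: 0.3 kcal/mol apart, within the allowance; without the median added the miss is 1.0 kcal/mol; this step is itself among the 248 steps counted.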